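Question: which bonds have to be made and broken in `C/[N+:8]([CH2-:5])=[CH:1]/C#N.C[C:7]#[CH:2]>>C[N:8]1[CH2:5][C:7](C)=[CH:2][C@@H:1]1C#N`, and what do the structures bring to those bonds?

As drawn, from left to right, this step is a 1,3-dipolar cycloaddition of an azomethine ylide to an alkyne.

Answer: two bonds have to be made, C1-C2 and C5-C7, and the drawing breaks none. The ylide `[CH2-:5]/[N+:8](C)=[CH:1]\C#N` has a formally positive N8 that bears a methyl group. C5 is a methylene end with the formal negative charge, and C1 bears one hydrogen and the cyano group. The alkyne `[CH:2]#[C:7]C` has a terminal C2 with one hydrogen, and C7 bears a methyl group. C2-C7 drops to a double bond. The product `C[C:7]1=[CH:2][C@H:1](C#N)[N:8](C)[CH2:5]1` holds a new five-membered ring of N8, C5, C7, C2 and C1, with formal charges gone. The double bond from N8 to the cyano-bearing carbon is single there, and C1 is a stereocentre.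

Counted from the separated molecules: electronic energies, gas phase, geometries from B3LYP-D3(BJ)/def2-SVP throughout. Between M06-2X/def2-TZVP and ωB97M-V/def2-TZVP this step's barrier moves by -0.4 kcal/mol: from 6.1 kcal/mol to 5.7 kcal/mol. In its class, 49 steps computed alike, the same change comes to -0.6 kcal/mol in the median and to between -1.1 kcal/mol and -0.4 kcal/mol in eight of ten: this step lies at the upper edge of that span. What carries over to a next step computed alike is the barrier at M06-2X/def2-TZVP plus the class's median, with an allowance of 0.5 kcal/mol, as an estimate of the barrier at ωB97M-V/def2-TZVP: of the steps counted, eight of ten or more bear that out. If nothing is added, this step's barrier at M06-2X/def2-TZVP is 0.4 kcal/mol off the one at ωB97M-V/def2-TZVP; with the median added the sum reads 5.5 kcal/mol and misses by 0.2 kcal/mol: within the allowance. This step belongs to the 49 steps counted.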